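Look first at what stands around the reacting atoms. In `C[c:7]1[n:5][n:2](Cc2ccccc2)[c:9](=O)[o:4]1` the five-membered ring runs C7, N5, N2, C9, O4: a methyl group sits on C7, a benzyl group sits on N2, and C9 carries a carbonyl oxygen. The step as drawn is `C[c:7]1[n:5][n:2](Cc2ccccc2)[c:9](=O)[o:4]1>>C[C:7]#[N+:5][N-:2]Cc1ccccc1.O=[C:9]=[O:4]`.

As drawn, from left to right, this step is a loss of carbon dioxide from a 1,3,4-oxadiazol-2(3H)-one to a nitrile imine.

Two bonds of the ring have to break, C7-O4 and N2-C9. C9 departs with O4 and the carbonyl oxygen as carbon dioxide. The other fragment keeps the methyl group on C7 and the benzyl group on N2, and it is drawn with a formal positive charge on N5 and a formal negative charge on N2.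

How high does the saddle point between these two sides stand? How much of that number belongs to the level at which it is worked out? A drawing answers neither question. The saddle point and the minima on both sides were optimised at B3LYP-D3(BJ)/def2-SVP, and every other level here is a single point on those geometries. Any number needs its terms stated: barriers are counted from the reactant at its lowest located minimum; unless something else is named they are given in electronic energy, in the gas phase, at B3LYP-D3(BJ)/def2-SVP.

What does the level of the geometry itself say? The calculation arrives at a barrier of 53.3 kcal/mol in electronic energy above the reactant at its lowest located minimum at B3LYP-D3(BJ)/def2-SVP in the gas phase. Is that number tied to the basis set? A single point with another basis set brings a barrier of 54.3 kcal/mol in electronic energy above the reactant at its lowest located minimum at B3LYP-D3(BJ)/6-31G(d)//B3LYP-D3(BJ)/def2-SVP in the gas phase. And with another functional and another basis set at once? That single point comes out with a barrier of 58.3 kcal/mol in electronic energy above the reactant at its lowest located minimum at ωB97M-V/def2-TZVP//B3LYP-D3(BJ)/def2-SVP in the gas phase.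

The same questions belong to the other end of the path: what separates the relaxed molecules of the two sides? The level of the geometry yields a reaction energy in electronic energy between the separate, relaxed molecules of the two sides at B3LYP-D3(BJ)/def2-SVP in the gas phase that comes to 49.9 kcal/mol. The sceptic then asks for the same two single points. The first brings a reaction energy in electronic energy between the separate, relaxed molecules of the two sides at B3LYP-D3(BJ)/6-31G(d)//B3LYP-D3(BJ)/def2-SVP in the gas phase that comes to 50.3 kcal/mol. The second brings a reaction energy in electronic energy between the separate, relaxed molecules of the two sides at ωB97M-V/def2-TZVP//B3LYP-D3(BJ)/def2-SVP in the gas phase that comes to 53.5 kcal/mol.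

One thing remains to be pinned down: how large is each difference from the barrier at the level of the geometry?

In electronic energy in the gas phase, the change from B3LYP-D3(BJ)/def2-SVP to B3LYP-D3(BJ)/6-31G(d)//B3LYP-D3(BJ)/def2-SVP moves the barrier, counted from the reactant at its lowest located minimum, by 1.0 kcal/mol, which counts as about the same. In electronic energy in the gas phase, the change from B3LYP-D3(BJ)/def2-SVP to ωB97M-V/def2-TZVP//B3LYP-D3(BJ)/def2-SVP raises the barrier, counted from the reactant at its lowest located minimum, by 5.0 kcal/mol.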